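In `Br[C:4]#[CH:1].C[S:7][OH:5]>>C[S@:7](/[CH:1]=[CH:4]/Br)=[O:5]`, the bonds to be made are C4-H5 and C1-S7 and the bond to be broken is O5-H5: H5 passes from O5 to C4, and S7 attaches to C1. One reactant is bromoethyne, an alkyne whose triple bond joins C4 and C1; C4 carries the bromine atom and C1 carries a terminal hydrogen. The other reactant is methanesulfenic acid, in which S7 carries a methyl group and a single bond to O5, and O5 carries H5. In the product the C4-C1 triple bond has become a double bond. C1 now bears S7 beside its own hydrogen, and C4 bears the former H5 beside the bromine. O5 has lost its hydrogen and is drawn with a double bond to sulfur, and the sulfur atom is drawn as a stereocentre carrying the new bromovinyl group.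

For this reaction's class there is a card (the numbers of one class's reactions, counted together), made from 43 reactions that we computed ourselves; as drawn, each is a syn addition of a sulfenic acid to an alkyne over five centres, giving the vinyl sulfoxide; without exception they pair a terminal alkyne with methanesulfenic acid or another sulfenic acid; where a reaction has more than one path, the card counts the one that forms the new stereogenic double bond in the (E) form. What changes across the card's reactions: the group on the triple bond and the group on the sulfur of a sulfenic acid; apart from that they are drawn alike. At ωB97M-V/def2-TZVP//B3LYP-D3(BJ)/def2-SVP in the gas phase, all energies are electronic; a barrier counts from the separated molecules. From 9.9 kcal/mol to 17.8 kcal/mol run the middle eight tenths of the card's barriers; the median of all is 14.5 kcal/mol. The card's test on itself: each member is left out in turn and given the median of the others; the mean absolute error is 2.6 kcal/mol, and 42% of the estimates lie within two kcal/mol. Without this reaction in the count the card's median, its estimate, is 14.6 kcal/mol. Computed for this reaction itself, the barrier is 12.4 kcal/mol. This reaction's barrier falls inside the span of eight of ten of the card's barriers. At 2.2 kcal/mol too high, the estimate's miss is about as large as the card's mean error of 2.6 kcal/mol. At the saddle point, for C4-H5 eight of ten of the card's reactions have 1.41 Å to 1.57 Å, the card estimates 1.49 Å, and the calculation gives 1.56 Å; for C1-S7 eight of ten of the card's reactions have 2.28 Å to 2.38 Å, the card estimates 2.33 Å, and the calculation gives 2.39 Å; for O5-H5 eight of ten of the card's reactions have 1.09 Å to 1.19 Å, the card estimates 1.14 Å, and the calculation gives 1.09 Å.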